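`CC(C)(C)[C:2]([CH:9]=[CH2:4])=[CH2:6].N#C[C:8]#[CH:5]>>CC(C)(C)[C:2]1=[CH:9][CH2:4][CH:5]=[C:8](C#N)[CH2:6]1`

`C[C:2]([CH:9]=[CH2:4])=[CH2:6].N#C[C:8]#[CH:5]>>C[C:2]1=[CH:9][CH2:4][CH:5]=[C:8](C#N)[CH2:6]1`

Read from left to right, both reactions drawn here are of one class: each is a Diels-Alder reaction with an alkyne as the dienophile.

The single change between the two structures is the group on C2: the tert-butyl member carries a tert-butyl group there, the methyl member a methyl group. Everything else in the drawings is the same. In both members the diene is the four-carbon chain C6, C2, C9, C4, with double bonds C2-C6 and C4-C9 and methylene ends at C6 and C4. Its partner is one alkyne for both reactions: C5 carries a hydrogen, C8 carries a cyano group, and C5-C8 is the triple bond. Two bonds form, C4-C5 and C6-C8, and no bond breaks. C2-C6 and C4-C9 each drop to a single bond, C2-C9 rises to a double bond, and C5-C8 ends as a double bond. The changed group sits on C2, an atom that forms no new bond to the alkyne, and C2 is bonded directly to C6, one of the two diene carbons that does. Each product is a six-membered ring of C2, C9, C4, C5, C8 and C6, a cyclohexadiene with methylene groups at C4 and C6 between its two double bonds. The cyano group and the group on C2 end up on the ring carbons at either side of C6.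

The geometries come from the gas phase for both media; a barrier means, for both members, the height above the separated molecules; two barriers that lie 1.0 kcal/mol or less apart count as too close to call; the kind of energy and the level stay the same throughout: electronic energy, at B3LYP-D3(BJ)/def2-SVP. In the gas phase the barrier is 9.6 kcal/mol for the tert-butyl member and 13.8 kcal/mol for the methyl member; the gap is 4.2 kcal/mol, and the lower barrier is the tert-butyl member's. The tert-butyl member's barrier stands at 8.9 kcal/mol and the methyl member's at 13.1 kcal/mol in a conductor-like polarizable continuum model of acetonitrile; the gap is 4.2 kcal/mol, and the lower barrier is the tert-butyl member's. With the change of medium the tert-butyl member's barrier moves by -0.7 kcal/mol and the methyl member's by -0.7 kcal/mol: taken as the methyl member's barrier less the tert-butyl member's, the gap is +4.2 kcal/mol before the change and after, the same to the tenth. Among 195 counted pairs that 214 reactions of the class form, barriers move by 0.7 kcal/mol in the median, gaps by 0.5 kcal/mol, each taken without its sign; in eight of ten pairs the gap moves by 0.9 kcal/mol at most; where the gap is called in the gas phase, in 122 pairs, the order holds in the conductor-like model of acetonitrile in 108, turns in none and is too close to call in 14; the class's count takes in this pair too. Where a further pair of the class comes in, the gap in the gas phase carries over to the conductor-like model of acetonitrile as it is, within 0.9 kcal/mol in eight cases of ten; a barrier by itself moves by 0.7 kcal/mol in the median, more than a gap (0.5 kcal/mol) but less than twice as far; these numbers are on the change of medium alone, not on how true the continuum model is. This pair's gap moves by 0.0 kcal/mol, within the allowance of 0.9 kcal/mol; and the order stands: the lower barrier is the tert-butyl member's in the gas phase and in the conductor-like model of acetonitrile.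

How often such an estimate holds was counted on some computed cases of the class; for further cases it may hold less often.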